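Take the reaction as drawn, `COC(OC)[C:7]1=[C:5](C)[CH2:6][N:2]=[N:4][CH2:9]1>>COC(OC)[C:7]([C:5](C)=[CH2:6])=[CH2:9].[N:2]#[N:4]`, and read the groups off it: C7 carries a dimethoxymethyl group, C5 carries a methyl group, and C6 and C9 are methylene carbons with two hydrogens each. As drawn, from left to right, this step is a retro-Diels-Alder loss of dinitrogen from a 3,6-dihydropyridazine to a diene.

Now walk round the reactant with me. What kind of ring do you see? It has six atoms, C7, C5, C6, N2, N4 and C9, in that order, and C9 is joined back to C7. Two double bonds are drawn in it, C5-C7 and N4-N2. The two nitrogens stand side by side and neither bears a group: each is bound to the other and to one methylene carbon, N2 to C6 and N4 to C9.

What stands next to the bonds that break? C6 has C5 as its neighbour, so the methyl group sits one atom away from C6. C9 has C7 as its neighbour, so the dimethoxymethyl group sits one atom away from C9. The two sides of the ring therefore differ as drawn. The dimethoxymethyl group has a carbon bearing one hydrogen and two methoxy groups, and that carbon hangs on C7. None of its bonds changes in this step, and the bond from C5 to the methyl carbon stays as it is too.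

Which bonds do change, then? C6-N2 breaks and C9-N4 breaks. No bond forms between atoms that were apart. The rest is a change of order among bonds already there. C6-C5 rises to a double bond. C7-C9 rises to a double bond. C5-C7 drops to a single bond. N4-N2 rises to a triple bond.

What comes out? One molecule gives two: dinitrogen, and a chain of four carbons, C6, C5, C7 and C9, with a double bond at each end. Its ends, C6 and C9, are methylene groups with nothing else on them, and its inner carbons keep the groups they had, the methyl group on C5 and the dimethoxymethyl group on C7.

You now have the whole step in front of you. A path was followed from its saddle point down to both ends. Where on that path does the saddle point lie, and where does this step stand among its like?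

How far a bond has come means the share that it has made of its change in Wiberg bond order between the path's two ends; energies are electronic, at B3LYP-D3(BJ)/def2-SVP, in the gas phase, counted from the minimum at the reactant end of the path. 10.9 kcal/mol up to the saddle point, -31.5 kcal/mol from end to end of the path. The saddle point has C6-N2 at 1.84 Å (bond order 0.59) and C9-N4 at 1.84 Å (bond order 0.58). 39%: so far, on the mean, the two breaking bonds have come at the saddle point; over 274 steps of the class, computed alike, the median is 38%, and the middle eight tenths run from 35% to 41%: this step lies inside that span. Cut in two at their median reaction energy, -31.5 kcal/mol, these steps stand so: the more downhill half has its saddle points at a median of 38%, the other half at 39%: within a point of each other: in this class the two halves do not part; this step is of the more downhill half. Three classes, computed alike and ordered by their median reaction energies, each with that median and, behind it, the median of how far the bonds have come at its saddle points: this step's class, 274 steps: -31.5 kcal/mol, 38%; a transfer of two hydrogens from an amine borane to a carbonyl group, 97 steps: -15.3 kcal/mol, 38%; a loss of dihydrogen from a five-membered ring (a 1,4-elimination across the ring), 128 steps: +10.1 kcal/mol, 47%. Within 3 points of the median of this step's class: there lie eight of ten or more of its steps, and so much a next step of the class has to allow for.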